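The bonds to make and break in `CC(C)(C)[C:3]1=[CH:8][CH2:1]C[CH2:5]1>>CC(C)(C)[C:3]1=[CH:5]C[CH:1]=[CH:8]1.[H][H]`: H1-H5 forms, C1-H1 and C5-H5 break. As drawn, from left to right, this step is a loss of dihydrogen from a five-membered ring (a 1,4-elimination across the ring). Reactant first: a cyclopentene, five ring carbons, with its double bond between C3 and C8. C3 carries the tert-butyl group and no hydrogen; C8 carries one hydrogen. C1 is a methylene carbon bonded to C8, with H1 on it. C5 is a methylene carbon bonded to C3, with H5 on it. An unlabelled methylene carbon links C1 and C5. Products: dihydrogen and a cyclopentadiene. In the new ring, C8-C3 drops to a single bond, C1-C8 rises to a double bond and C3-C5 rises to a double bond, and C1 and C5 each bear one hydrogen. Geometries from B3LYP-D3(BJ)/def2-SVP; on them electronic energies in the gas phase, barriers from the reactant at its lowest located minimum. -1.1 kcal/mol: by so much this step's barrier moves from M06-2X/def2-TZVP, 65.8 kcal/mol, to ωB97M-V/def2-TZVP, 64.7 kcal/mol. Over 266 steps of the class, computed alike, that change has a median of -1.1 kcal/mol; its middle eight tenths run from -1.7 kcal/mol to -0.9 kcal/mol: this step lies inside that span. The ωB97M-V/def2-TZVP barrier of a next step computed alike is estimated from its M06-2X/def2-TZVP barrier by adding the class's median, and 0.6 kcal/mol is the allowance: in the class itself that held for eight of ten or more of the steps. Left as they are, this step's two barriers are 1.1 kcal/mol apart; the sum comes to 64.7 kcal/mol with the median, 0.0 kcal/mol away: within the allowance. This step is itself among the 266 steps counted.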